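The forecaster thought first of a shift of the isopropenyl group between two neighbouring carbons. That much can be read from the drawing of the reactant `C=N[C:1](N)([C-:2]=[NH2+:7])[C:8](=C)C` and the product `C=N/[C:1](N)=[C:2](/[C:8](=C)C)[NH2:7]`. In the reactant, C8 is the substituted carbon of the isopropenyl group and is attached to the quaternary carbon C1, which also carries an amino group and an imine nitrogen. Next to C1 stands C2, drawn with a negative formal charge and doubly bonded to N7, which is drawn with a positive one. In the product both formal charges are gone, N7 is an amino nitrogen, and the isopropenyl group stands on C2. Thus C1-C8 breaks and C2-C8 forms, while C2-C1 rises to a double bond and C2-N7 drops to a single bond. The three carbons C1, C2 and C8 make up the ring of three atoms through which the group has to pass.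

From these structures the forecaster reasoned toward the barrier by way of the migrating group. It reasoned that C8 would bridge C1 and C2, partly bonded to each. The forecaster argued that the alkene attached at C8 could take up the negative charge that builds during the crossing, so that an alkenyl group should migrate more readily than a saturated alkyl group would. The forecaster assumed that the amino and imine substituents on C1 would stabilise the developing double bond and should ease the crossing further. On the position of the saddle point, the forecaster reasoned that the loss of the formal charges and the new conjugation would make the step strongly downhill, so that the transition state should lie on the reactant side. The breaking bond was accordingly expected to be stretched, and the forming bond was expected to be the longer of the two.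

Geometry is the natural place to begin with the calculation. For the breaking bond it gives C1-C8 at 1.53 Å at the reactant end of the path, and for the new bond C2-C8 at 1.48 Å at the product end of the path. Between these ends lies a saddle point with a single imaginary frequency of 502i cm-1, and there the calculation finds that C2-C8 at the transition state, 1.76 Å, and C1-C8, 1.78 Å, are about the same. How far each bond has changed needs a definition: by bond order is meant the Wiberg bond order in the IAO basis, by charge the IAO charge, at B3LYP-D3(BJ)/def2-SVP. On that definition the calculation gives C2-C8 with a bond order of 0.57 at the transition state and C1-C8 with a bond order of 0.56. In terms of progress, the two forming and breaking bonds have made 47% of their change in bond order on average. The two bonds that only change in order appear as C2-C1 with a bond order of 1.16 and C2-N7 with a bond order of 1.30. As for the course of the path, along the path the bonds change in one stage.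

The energies require a convention: unless something else is named, an energy here is an electronic energy at ωB97M-V/def2-TZVP on geometries from B3LYP-D3(BJ)/def2-SVP in the gas phase, and a barrier is counted from the minimum at the reactant end of the path. The calculation gives a 31.3 kcal/mol barrier in electronic energy above the minimum at the reactant end of the path at ωB97M-V/def2-TZVP//B3LYP-D3(BJ)/def2-SVP in the gas phase. Across the whole step it gives a reaction energy of -33.5 kcal/mol in electronic energy between the minima at the two ends of the path at ωB97M-V/def2-TZVP//B3LYP-D3(BJ)/def2-SVP in the gas phase.

The verdicts can now be taken item by item. On the height of the crossing, the blind forecast of 14.0 kcal/mol for the barrier in electronic energy above the minimum at the reactant end of the path at ωB97M-V/def2-TZVP//B3LYP-D3(BJ)/def2-SVP in the gas phase came out 17.3 kcal/mol too low. On the place of the saddle point along the path, the blind forecast that the transition state would be early does not hold: the transition state is central. On the forming bond, the blind forecast of 2.12 Å for C2-C8 at the transition state came out 0.36 Å too long. On the breaking bond, the forecast of 1.98 Å for C1-C8 came out 0.20 Å too long.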